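Look at the ring in `COc1ccccc1[C@@H:5]1[CH2:4][C:8](=O)[N:9]1C` with me. It is a four-membered ring made of C5, C4, C8 and N9. C5 carries the phenyl ring with a methoxy group in the ortho position. C4 is a plain methylene. C8 is the carbonyl carbon, and N9 carries a methyl group. What has to happen to reach `[CH2:4]=[CH:5]c1ccccc1OC` and `C[N:9]=[C:8]=O`? C4-C8 breaks and C5-N9 breaks. C4-C5 rises to a double bond, and so does N9-C8, as you can read from the whole step, `COc1ccccc1[C@@H:5]1[CH2:4][C:8](=O)[N:9]1C>>COc1ccccc1[CH:5]=[CH2:4].C[N:9]=[C:8]=O`.

How high would you put the saddle point from the drawing alone? A forecaster who saw only the structures expected a thermally demanding fragmentation. The forecaster reasoned that opening a small ring should help. It reasoned that the amide stabilisation would be lost on the way and that a synchronous path for four electrons would be forbidden, so the climb should stay high. The forecaster thought that the aryl group on the benzylic carbon should take something off again, since it could stabilise developing positive or radical character there. The forecaster also expected the conjugation of the forming alkene with the phenyl ring to help in the same direction.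

And the energy of the products? The forecaster argued that the opened ring and the new pi bonds would only partly pay for two lost sigma bonds and the amide stabilisation. It therefore expected a mildly endothermic fragmentation in electronic energy, since the drive of such ring openings should be entropy.

Now you need a convention: unless something else is named, an energy here is an electronic energy at ωB97M-V/def2-TZVP on geometries from B3LYP-D3(BJ)/def2-SVP in the gas phase, and a barrier is counted from the reactant at its lowest located minimum. With that fixed, the calculation finds a barrier in electronic energy above the reactant at its lowest located minimum at ωB97M-V/def2-TZVP//B3LYP-D3(BJ)/def2-SVP in the gas phase that comes to 51.7 kcal/mol. On the height of the saddle point, the blind forecast of 46.0 kcal/mol for the barrier in electronic energy above the reactant at its lowest located minimum at ωB97M-V/def2-TZVP//B3LYP-D3(BJ)/def2-SVP in the gas phase lies 5.7 kcal/mol under the calculated value. The two separated products give a reaction energy in electronic energy between the separate, relaxed molecules of the two sides at ωB97M-V/def2-TZVP//B3LYP-D3(BJ)/def2-SVP in the gas phase that comes to 20.0 kcal/mol. The blind forecast of 11.0 kcal/mol for the reaction energy in electronic energy between the separate, relaxed molecules of the two sides at ωB97M-V/def2-TZVP//B3LYP-D3(BJ)/def2-SVP in the gas phase lies 9.0 kcal/mol under the calculated value.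

From where else can you count? The path itself ends in a minimum on the reactant side, and from there you get a barrier in electronic energy above the minimum at the reactant end of the path at ωB97M-V/def2-TZVP//B3LYP-D3(BJ)/def2-SVP in the gas phase that comes to 51.5 kcal/mol.

What do other levels make of the same geometries? Side by side, with the saddle point and the minima on both sides kept as optimised at B3LYP-D3(BJ)/def2-SVP, the barrier in electronic energy above the reactant at its lowest located minimum in the gas phase comes to 46.9 kcal/mol at B3LYP-D3(BJ)/def2-SVP, 53.5 kcal/mol at PBE0-D3(BJ)/def2-SVP, 51.7 kcal/mol at ωB97X-D/6-311+G(d,p), 51.6 kcal/mol at ωB97X-D/def2-TZVP and 51.7 kcal/mol at ωB97M-V/def2-TZVP. Against the geometry's own level, in electronic energy in the gas phase, the change from B3LYP-D3(BJ)/def2-SVP to PBE0-D3(BJ)/def2-SVP//B3LYP-D3(BJ)/def2-SVP raises the barrier, counted from the reactant at its lowest located minimum, by 6.5 kcal/mol. Next, in electronic energy in the gas phase, the change from B3LYP-D3(BJ)/def2-SVP to ωB97X-D/6-311+G(d,p)//B3LYP-D3(BJ)/def2-SVP raises the barrier, counted from the reactant at its lowest located minimum, by 4.8 kcal/mol. With the other basis set, in electronic energy in the gas phase, the change from B3LYP-D3(BJ)/def2-SVP to ωB97X-D/def2-TZVP//B3LYP-D3(BJ)/def2-SVP raises the barrier, counted from the reactant at its lowest located minimum, by 4.7 kcal/mol.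

Finally the medium. For acetonitrile, going from the gas phase to a conductor-like polarizable continuum model of acetonitrile at B3LYP-D3(BJ)/def2-SVP, in electronic energy, lowers the barrier, counted from the reactant at its lowest located minimum, by 3.5 kcal/mol, and going from the gas phase to the SMD (solvation model based on density) continuum model of acetonitrile at B3LYP-D3(BJ)/def2-SVP, in electronic energy, lowers the barrier, counted from the reactant at its lowest located minimum, by 3.2 kcal/mol. For toluene, going from the gas phase to a conductor-like polarizable continuum model of toluene at B3LYP-D3(BJ)/def2-SVP, in electronic energy, lowers the barrier, counted from the reactant at its lowest located minimum, by 1.8 kcal/mol, and going from the gas phase to the SMD (solvation model based on density) continuum model of toluene at B3LYP-D3(BJ)/def2-SVP, in electronic energy, moves the barrier, counted from the reactant at its lowest located minimum, by 1.0 kcal/mol, which counts as about the same.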